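`N#CC[n:4]1[n:3][c:1](-c2ccccc2)[o:6][c:8]1=O`

A phenyl ring sits directly on C1, and a cyanomethyl group, a methylene carbon carrying the cyano group, sits on N4: `N#CC[n:4]1[n:3][c:1](-c2ccccc2)[o:6][c:8]1=O>>N#CC[N-:4][N+:3]#[C:1]c1ccccc1.O=[C:8]=[O:6]`. As drawn, from left to right, this step is a loss of carbon dioxide from a 1,3,4-oxadiazol-2(3H)-one to a nitrile imine.

The starting material is a single five-membered ring of two nitrogens, two carbons and one oxygen, with a further oxygen outside the ring as a carbonyl group. The carbonyl carbon of this ring is C8, and the ring oxygen is O6. On the drawing, no formal charge stands on any atom of the starting material.

Two bonds break, C1-O6 and N4-C8, and both are ring bonds. Cutting them opens the ring and separates the molecule into two parts. No pair of atoms on the product side is bonded that was apart on the reactant side, and what is new on that side lies in the bonds that remain. C8-O6 rises to a double bond, which gives C8 two double bonds to oxygen, one to O6 and one to the former carbonyl oxygen: this small linear molecule is carbon dioxide. C1-N3, the double bond of the ring as drawn, rises to a triple bond. The other product is an open chain, a nitrile imine, with C1, N3 and N4 in a row. In this chain, N3 bears a formal positive charge and N4 a formal negative charge.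

In this class one molecule becomes two; geometries, harmonic frequencies and energies are all computed at B3LYP-D3(BJ)/def2-SVP in the gas phase; both reaction energies are differences between the separate, relaxed molecules of the two sides, product side less reactant side; each species counts as an ideal gas at 1 atm, 298.15 K. A correction of -15.7 kcal/mol leads from this step's reaction energy of 45.1 kcal/mol in electronic energy to 29.4 kcal/mol in free energy. One molecule ends as two, so vibration has turned into free motion: the entropy term alone comes to -13.1 kcal/mol; beside the entropy term stands -2.6 kcal/mol of zero-point energy and thermal enthalpy. Over all 8,144 computed steps in which one molecule becomes two, whatever their class, none larger than 24 non-hydrogen atoms, -15.1 kcal/mol is the median correction, and from -17.1 kcal/mol to -13.3 kcal/mol lie four in five; a step of an unknown class can go by this: take 15.1 kcal/mol off its electronic reaction energy, give or take 2.0 kcal/mol. The margin is too narrow for some kinds of splitting, though, which take off about 18 kcal/mol. The 111 steps counted for this class have their median correction at -16.4 kcal/mol, and four in five of the corrections lie between -16.9 kcal/mol and -15.7 kcal/mol; this step's own correction lies at the upper end of that range. To estimate the reaction energy in free energy of a further step of this class, take 16.4 kcal/mol off its electronic reaction energy and allow 0.7 kcal/mol, as far as that range reaches from the median; a margin here is on the correction alone, not on the reaction energy's own accuracy. For this step the count of molecules alone leads to 30.0 kcal/mol, the calculation to 29.4 kcal/mol: a gap of 0.6 kcal/mol, inside the count's margin of 2.0 kcal/mol. Worked with the class's median, 45.1 kcal/mol less 16.4 kcal/mol comes to 28.7 kcal/mol, 0.7 kcal/mol from the computed 29.4 kcal/mol, inside the class's margin of 0.7 kcal/mol; on this step the rule by the count of molecules is the closer of the two.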